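`Cl[C:9]#[N+:2][O-:1].CC[C:4]#[C:5]C(=O)OC`

A chlorine atom sits on C9, an ethyl group on C4 and a methyl ester group on C5 in the reaction `Cl[C:9]#[N+:2][O-:1].CC[C:4]#[C:5]C(=O)OC>>CC[c:4]1[c:9](Cl)[n:2][o:1][c:5]1C(=O)OC`. As drawn, from left to right, this step is a 1,3-dipolar cycloaddition of a nitrile oxide to an alkyne. One reactant, `[O-:1][N+:2]#[C:9]Cl`, is an open chain of four atoms: chlorine, C9, N2 and O1. C9 is joined to N2 by a triple bond and carries the chlorine atom as its only other neighbour. N2 bears a formal positive charge, and O1, bonded to N2 by a single bond, bears a formal negative charge. The other reactant, `CC[C:4]#[C:5]C(=O)OC`, is an open-chain alkyne in which a triple bond joins C4 and C5, and neither of these carbons bears hydrogen. C4 is bonded to the methylene carbon of the ethyl group. C5 is bonded to the carbonyl carbon of the ester group, whose second oxygen carries the methyl group. C9 and O1 are the two ends of the three-atom unit, and C4 and C5 are the two ends of the alkyne. Two bonds form between these ends: C9-C4 is a new bond, joining the chlorine-bearing carbon to the ethyl-bearing carbon, and O1-C5 is a new bond, joining the oxygen to the ester-bearing carbon. The triple bond C9-N2 drops to a double bond, and the triple bond C4-C5 drops to a double bond. The product, `CC[c:4]1[c:9](Cl)[n:2][o:1][c:5]1C(=O)OC`, is an isoxazole: a new five-membered ring of O1, N2, C9, C4 and C5, with chlorine on C9, ethyl on C4 and the ester group on C5. On geometries from B3LYP-D3(BJ)/def2-SVP throughout: electronic energies in the gas phase, with barriers from the separated molecules. From B3LYP-D3(BJ)/def2-SVP to ωB97M-V/def2-TZVP this step's barrier goes from 6.1 kcal/mol to 11.0 kcal/mol: by +4.9 kcal/mol. Its class, 111 steps computed alike, has a median of +4.4 kcal/mol for that change, with eight of ten from +3.4 kcal/mol to +6.1 kcal/mol: this step lies inside that span. What to allow for on a next step of this class computed alike: 1.7 kcal/mol around the barrier at B3LYP-D3(BJ)/def2-SVP with the class's median added, as in eight of ten or more of these steps. For this step too the sum came within the allowance: 10.5 kcal/mol, 0.5 kcal/mol from its barrier at ωB97M-V/def2-TZVP; with nothing added the two barriers lie 4.9 kcal/mol apart; this step is one of the 111 steps counted.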